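What did the forecaster have to go on? It had the two drawn structures, the list of bonds that change, and the method; it had no geometry of the saddle point and no energy. The reactant is `N/[N:9]=C(\[O-])[N+:1](=[CH2:6])[CH3:3]`, the product `N[N:9](C(=O)[N:1]=[CH2:6])[CH3:3]`. As drawn, the reactant carries a formal positive charge on N1 and a formal negative charge on oxygen, and the product carries no formal charge. The methyl carbon C3 is bonded to N1 in the reactant and to N9 in the product. C3-N1 breaks and C3-N9 forms, and the reacting atoms make a ring of four.

How did the forecast get from there to a barrier? The forecaster pictured an internal substitution at the methyl carbon, in which N9 would attack from the side. It reasoned that the small ring would keep the incoming nitrogen from the position opposite the leaving one. It expected this geometric penalty to keep the barrier high, although it thought that the loss of the formal charges and the new carbonyl group would help. On the lengths, the forecaster assumed that both partial bonds would be stretched about equally, with the forming one expected slightly longer. On the position, the forecaster argued that the ring would force both bonds to a middle stage, so it guessed a central transition state.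

What has to be known before any number is trusted?

Bond orders (Wiberg, IAO basis) and IAO charges are ours, at B3LYP-D3(BJ)/def2-SVP on the geometries of the RGD1 data set. The saddle point and the energies are that set's own: electronic energies at B3LYP-D3/TZVP in the gas phase, each side as the set optimised it. The set assigned the saddle point to this reaction with a trained classifier, and it reports no path followed from it at a DFT level.

Where does the methyl carbon stand between the two nitrogens? The saddle point shows C3-N9 at 2.26 Å and C3-N1 at 2.10 Å at the transition state. How much bonding remains at these distances? The calculation gives a bond order of 0.39 for C3-N1 and a bond order of 0.33 for C3-N9. On how far each has come: C3-N1 stands at 61% of its change in bond order, and C3-N9 stands at 32% of its change in bond order. On the pair as a whole: the two forming and breaking bonds have made 46% of their change in bond order on average. What of the neighbouring methylene bond? There the calculation gives a bond order of 1.79 for C6-N1.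

How high is the climb? The calculation gives a barrier of 45.1 kcal/mol above the reactant. What does the step return? It comes with a -23.1 kcal/mol reaction energy. For the way back the calculation gives a 68.2 kcal/mol reverse barrier above the product.

Now the verdicts, item by item. On the forming bond: the blind forecast of 2.05 Å for C3-N9 at the transition state was 0.21 Å too short. On the breaking bond: the forecast of 1.97 Å for C3-N1 was 0.13 Å too short, which counts as a hit. On the position of the saddle point: the blind forecast that the transition state would be central holds: the transition state is central. On the energy: the blind forecast of 34.0 kcal/mol for the barrier was 11.1 kcal/mol too low.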